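In `CC(C)C[CH2:1][C:3][N:5](C)C`, C3 has two neighbours, C1 and N5. N5 carries two methyl groups, and C1 carries an isobutyl group, H1 and a further hydrogen. The reaction as drawn is `CC(C)C[CH2:1][C:3][N:5](C)C>>CC(C)C/[CH:1]=[CH:3]/[N:5](C)C`. The step drawn here, read from left to right, is a 1,2-shift of hydrogen in a singlet carbene. In the drawing, H1-C1 breaks, H1-C3 forms, and C1-C3 rises to a double bond. H1 therefore passes between two neighbouring carbons, one bearing the isobutyl group and the other the dimethylamino group. Several questions stand open. How far from each carbon is H1 at the saddle point? How much of each bond change has taken place there, and where between reactant and product does that point lie? What is the order of C3-N5, drawn single on both sides? How does charge on the two carbons change along the way? How high is the barrier, and where does the step end?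

The path opens with H1-C1 measuring 1.11 Å at the reactant end of the path and closes with H1-C3 measuring 1.10 Å at the product end of the path. The optimised saddle point has H1-C3 at 1.29 Å and H1-C1 at 1.36 Å at the transition state. The bond orders are of Wiberg's kind, in the IAO basis and the charges are IAO charges, at B3LYP-D3(BJ)/def2-SVP. At that point the calculation finds an H1-C3 bond order of 0.49 at the transition state and an H1-C1 bond order of 0.42. The carbon framework there shows a C1-C3 bond order of 1.42 and a C3-N5 bond order of 1.31. In terms of progress, H1-C3 has covered 51% of the way to its product bond order, and H1-C1 has covered 55% of the way to its product bond order. On average the two forming and breaking bonds stand at 53% of their change in bond order, with a synchronicity of 0.97 at the transition state. This is a central transition state, and the path runs in one stage.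

For the carbon that loses H1, the path runs from a charge of -0.25 e on C1 at the reactant end of the path to a charge of -0.17 e on C1 at the transition state. For the carbon that receives H1, it runs from a charge of -0.20 e on C3 at the reactant end of the path to a charge of -0.24 e on C3 at the transition state.

The energies come next. Unless something else is named, barriers are counted from the reactant at its lowest located minimum and given in free energy (low modes after Grimme, 1 M), in the gas phase, at PBE0-D3(BJ)/def2-SVP//B3LYP-D3(BJ)/def2-SVP. In the calculation, keeping the structures of the saddle point and of the minima on both sides as B3LYP-D3(BJ)/def2-SVP gave them, the barrier in free energy (low modes after Grimme, 1 M) above the reactant at its lowest located minimum in the gas phase is 25.7 kcal/mol at B3LYP-D3(BJ)/def2-SVP, 28.0 kcal/mol at M06-2X/6-31G(d), 27.5 kcal/mol at ωB97M-V/def2-TZVP, 27.4 kcal/mol at ωB97X-D/def2-TZVP and 23.7 kcal/mol at PBE0-D3(BJ)/def2-SVP. The step closes with a reaction energy that comes to -35.0 kcal/mol between the reactant and the product, each at its lowest located minimum, in free energy (low modes after Grimme, 1 M) at PBE0-D3(BJ)/def2-SVP//B3LYP-D3(BJ)/def2-SVP in the gas phase.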